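`CC(=O)/[CH:5]=[N+:2](/C)[O-:8].CO[C:9]#[CH:4]>>CO[C:9]1=[CH:4][O:8][N:2](C)[C@@H:5]1C(C)=O`

`CC(=O)/[CH:5]=[N+:2](/C)[O-:8].CS[C:9]#[CH:4]>>CS[C:9]1=[CH:4][O:8][N:2](C)[C@@H:5]1C(C)=O`

As drawn, from left to right, either reaction is a 1,3-dipolar cycloaddition of a nitrone to an alkyne.

Both the methoxy member and the methylthio member start from the same nitrone. C5 carries an acetyl group and a hydrogen and is double-bonded to N2, and N2 carries a methyl group and O8. As drawn, N2 has the formal plus charge and O8 the formal minus. The partner in each reaction is a terminal alkyne with C9-C4 as its triple bond: C4 carries a hydrogen, and C9 carries the group that changes. In both reactions two bonds form, C5-C9 and O8-C4, and no atom leaves. C5-N2 drops to a single bond, and C9-C4 ends up as a double bond. The one change between the members is the group on C9: a methoxy group, joined through oxygen, in the methoxy member, and a methylthio group, joined through sulfur, in the methylthio member. That group sits directly on a reacting atom: C9 is one end of the new C5-C9 bond. Each product is a neutral five-membered ring of C5, C9, C4, O8 and N2. The methyl group stays on N2, and the acetyl group stays on C5, which is drawn as a stereocentre.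

A gap is called only where it is larger than 1.0 kcal/mol; all barriers here are electronic energies in the gas phase; one set of geometries, from B3LYP-D3(BJ)/def2-SVP, serves both levels; for either member a barrier is the height above the separated molecules.

For the methoxy member the barrier at B3LYP/def2-SVP is 17.1 kcal/mol, for the methylthio member it is 15.4 kcal/mol, a gap of 1.7 kcal/mol with the methylthio member as the lower.

At B3LYP-D3(BJ)/def2-SVP one finds a barrier of 9.9 kcal/mol for the methoxy member and of 6.9 kcal/mol for the methylthio member; between the two lies a gap of 3.0 kcal/mol, the methylthio member being the lower.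

Between B3LYP/def2-SVP and B3LYP-D3(BJ)/def2-SVP the two barriers move by -7.2 kcal/mol (the methoxy member) and -8.5 kcal/mol (the methylthio member); taken as the methylthio member's barrier less the methoxy member's, the gap is -1.7 kcal/mol at B3LYP/def2-SVP and -3.0 kcal/mol at B3LYP-D3(BJ)/def2-SVP, a move of 1.3 kcal/mol.

Among 334 counted pairs that 339 reactions of the class form, by size, the median move is 7.4 kcal/mol for a barrier and 0.6 kcal/mol for a gap, and eight gaps of ten move by 1.1 kcal/mol or less; 221 of the pairs have a gap that is called at B3LYP/def2-SVP: at B3LYP-D3(BJ)/def2-SVP the order is kept in 190 of these, turned round in 2 and too close to call in 29; the count takes in this pair too.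

For a further pair of this class, the gap at B3LYP/def2-SVP stands for the gap at B3LYP-D3(BJ)/def2-SVP, give or take 1.1 kcal/mol in eight cases of ten; a barrier by itself moves by 7.4 kcal/mol in the median, at least twice as far as a gap (0.6 kcal/mol); none of these numbers says how accurate either level is.

This pair's gap moves by 1.3 kcal/mol, beyond the allowance of 1.1 kcal/mol; and the order stands: the lower barrier is the methylthio member's at B3LYP/def2-SVP and at B3LYP-D3(BJ)/def2-SVP.

How often such an estimate holds was counted on some computed cases of the class; for further cases it may hold less often.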